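The one bond that has to be made in `COC(=O)[C:5](/[CH:6]=[N:1]/c1ccco1)=[N+:3]=[N-:7]>>COC(=O)[c:5]1[cH:6][n:1](-c2ccco2)[n:7][n:3]1` is N1-N7, and no bond is drawn as broken. N1 is the imine nitrogen; it carries the furan ring and stands in a double bond to C6. N7 is the terminal nitrogen of the diazo group and is double-bonded to N3, which is in turn double-bonded to C5. C5 also bears the methyl ester group and is linked to C6 by a single bond. The chain runs N1, C6, C5, N3, N7, so N1-N7 joins its two ends. Three further bonds are involved: C6-C5, N1-C6 and N3-N7. In the drawn product all three, like N1-N7, are aromatic ring bonds. The reactant carries formal charges, plus on N3 and minus on N7; the product is drawn with none. The triazole of the product has five ring atoms, three of them nitrogen and two carbon. In that ring, N1 sits between C6 and N7, and N3 between N7 and C5. The furan ring on N1 and the ester group on C5 stay attached throughout. The step drawn here, read from left to right, is a ring closure of an alpha-diazoimine to a 1,2,3-triazole.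

The structures leave open how high the path climbs and at which point of it the new bond takes shape. By bond order is meant the Wiberg bond order in the IAO basis. The level is B3LYP-D3(BJ)/def2-SVP in the gas phase and the energies are given in electronic energy, unless something else is named; a barrier is counted from the minimum at the reactant end of the path. The atoms to look at are N1 and N7. 2% into the stretch of the path in which the bonds change, the electronic energy at B3LYP-D3(BJ)/def2-SVP in the gas phase stands at 6.5 kcal/mol above the minimum at the reactant end of the path; N1-N7 is 2.59 Å long (bond order 0.11).

Where does the transition state lie? The transition state lies at 49% of the stretch of the path in which the bonds change. Judged by how far the bond changes have come, the transition state is early, and the path runs in one stage. What is the state of N1-N7 at that point? 49% into the stretch of the path in which the bonds change, the electronic energy at B3LYP-D3(BJ)/def2-SVP in the gas phase stands at 9.6 kcal/mol above the minimum at the reactant end of the path; N1-N7 is 2.06 Å long (bond order 0.43). How high is that saddle point? The climb to it comes out as a 9.6 kcal/mol barrier in electronic energy above the minimum at the reactant end of the path at B3LYP-D3(BJ)/def2-SVP in the gas phase. Beside it stands an 11.2 kcal/mol barrier in electronic energy above the minimum at the reactant end of the path at ωB97M-V/def2-TZVP//B3LYP-D3(BJ)/def2-SVP in the gas phase.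

Where does N1-N7 reach the midpoint of its change? N1-N7 reaches half of its change at 65% of the stretch of the path in which the bonds change. Attention stays on N1 and N7. 74% into the stretch of the path in which the bonds change, the electronic energy at B3LYP-D3(BJ)/def2-SVP in the gas phase stands at 7.2 kcal/mol above the minimum at the reactant end of the path; N1-N7 is 1.75 Å long (bond order 0.75). The point at 74% of that stretch is not the path's end: its energy stands 14.0 kcal/mol above the minimum at the product end of the path. The calculation gives a reaction energy of -6.8 kcal/mol in electronic energy between the minima at the two ends of the path at B3LYP-D3(BJ)/def2-SVP in the gas phase.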